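`CC(C)[O-:9].C1CC1[CH2:8][Br:4]`

Student: When the alkoxide meets the bromide, what does the route from one side to the other look like, point by point?

Let us begin with the bonds. O9-C8 forms, and C8-Br4 breaks. These two are the whole list of changes. The partners are `CC(C)[O-:9]` and `C1CC1[CH2:8][Br:4]`. O9 carries the formal negative charge and sits on a carbon that bears two methyl groups. C8 is a methylene carbon, bonded on one side to Br4 and on the other to a three-membered carbon ring. The products are the ether `CC(C)[O:9][CH2:8]C1CC1` and the free anion `[Br-:4]`, so the negative charge as drawn passes from oxygen to bromine. The ring and the two methyl groups appear unchanged on both sides of the arrow.

That leaves several things open, and I will put them as questions. How many stages does the route have? Where along it does the transition state lie? How high is the barrier? And where do the atoms stand, and what is the energy, at chosen places between the two ends?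

Two conventions come ahead of any number. For energies, what follows is electronic energy at B3LYP-D3(BJ)/ma-def2-SVP (with p functions on hydrogen) in a conductor-like polarizable continuum model of acetonitrile wherever nothing else is named, with each barrier counted from the complex of the two partners; the geometries were optimised in that medium too. For the bonding, the bond orders are of Wiberg's kind, in the IAO basis and the charges are IAO charges.

Take the number of stages to begin with. In the calculation, the path has a single stage.

Now walk in from the reactant end and look at C8, which has O9 on one side and Br4 on the other. The things to read are the two distances to C8, the bond order of each contact, and the energy: at 1% of the stretch of the path in which the bonds change the electronic energy at B3LYP-D3(BJ)/ma-def2-SVP (with p functions on hydrogen) in a conductor-like polarizable continuum model of acetonitrile is 5.6 kcal/mol above the complex of the two partners, with O9-C8 at 2.78 Å (bond order 0.05), C8-Br4 at 2.10 Å (0.83).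

The next thing to ask is where the top of the profile lies. On this path the transition state lies at 27% of the stretch of the path in which the bonds change. Look at the same two contacts at that place, where at 27% of the stretch of the path in which the bonds change the electronic energy at B3LYP-D3(BJ)/ma-def2-SVP (with p functions on hydrogen) in a conductor-like polarizable continuum model of acetonitrile is 7.8 kcal/mol above the complex of the two partners, with O9-C8 at 2.49 Å (bond order 0.18), C8-Br4 at 2.35 Å (0.58). As for its character, judged by how far the bond changes have come, the transition state is early.

How high is that top, then? The geometry's own method gives a barrier in electronic energy above the complex of the two partners at B3LYP-D3(BJ)/ma-def2-SVP (with p functions on hydrogen) in a conductor-like polarizable continuum model of acetonitrile that comes to 7.8 kcal/mol. A second method, applied to the same structures, yields a barrier in electronic energy above the complex of the two partners at ωB97M-V/def2-TZVP//B3LYP-D3(BJ)/ma-def2-SVP (with p functions on hydrogen) in a conductor-like polarizable continuum model of acetonitrile that comes to 10.6 kcal/mol.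

You may also ask at which place each bond reaches the midpoint of its change. For the bond to oxygen, O9-C8 is half changed at 57% of the stretch of the path in which the bonds change. For the bond to bromine, C8-Br4 is half changed at 36% of that stretch.

Finally, move on beyond the top toward the product end and look at C8 once again. Read the same quantities as at the start, namely the two distances, the two bond orders and the energy counted from the complex, and set them yourself beside the values you met above: at 73% of the stretch of the path in which the bonds change the electronic energy at B3LYP-D3(BJ)/ma-def2-SVP (with p functions on hydrogen) in a conductor-like polarizable continuum model of acetonitrile is 10.0 kcal/mol below the complex of the two partners, with O9-C8 at 1.90 Å (bond order 0.67), C8-Br4 at 2.81 Å (0.10).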